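Take the step as drawn, `CO[CH:8]=[C:3]=O.CC[C:2](C)=[C:7]=O>>CC[C@@:2]1(C)[C:3](=O)[C@H:8](OC)[C:7]1=O`, and look first at what sits on the reacting atoms. C8 carries a methoxy group and a hydrogen, and C3 next to it carries only its oxygen. C2 carries an ethyl and a methyl group, and C7 next to it carries only its oxygen.

As drawn, from left to right, this step is a [2+2] cycloaddition of two ketenes to a cyclobutane-1,3-dione.

Which bonds change? C8-C7 forms and C3-C2 forms, while C8-C3 drops to a single bond and C2-C7 drops to a single bond. The product is a four-membered ring holding two ketones.

What would you expect from these structures alone? The forecaster reasoned that the methoxy group should lower the barrier against a pair of plain ketenes. The ethyl and methyl groups at the new quaternary centre on C2 should push it back up. The forecaster judged that such a cycloaddition should go thermally without great difficulty. For the energy of the whole step, the forecaster reasoned that swapping two weak cumulene pi bonds for two carbon-carbon sigma bonds should pay strongly. It thought that the four-membered ring should take back part of that gain and that the quaternary centre should do the same. The step was expected to run clearly downhill.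

How high is the climb, then? Barriers are counted from the separated molecules; unless something else is named they are given in electronic energy, in the gas phase, at ωB97M-V/def2-TZVP//B3LYP-D3(BJ)/def2-SVP. The calculation finds a 17.6 kcal/mol barrier in electronic energy above the separated molecules at ωB97M-V/def2-TZVP//B3LYP-D3(BJ)/def2-SVP in the gas phase. The blind forecast of 27.0 kcal/mol for the barrier in electronic energy above the separated molecules at ωB97M-V/def2-TZVP//B3LYP-D3(BJ)/def2-SVP in the gas phase lies 9.4 kcal/mol over the calculated value.

And the step as a whole? Between reactants and product the calculation places a -37.4 kcal/mol reaction energy in electronic energy between the separate, relaxed molecules of the two sides at ωB97M-V/def2-TZVP//B3LYP-D3(BJ)/def2-SVP in the gas phase. The blind forecast of -29.0 kcal/mol for the reaction energy in electronic energy between the separate, relaxed molecules of the two sides at ωB97M-V/def2-TZVP//B3LYP-D3(BJ)/def2-SVP in the gas phase lies 8.4 kcal/mol over the calculated value.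

Now you can ask what kind of energy that barrier is. Zero-point energy is the vibrational energy that a molecule keeps even in its lowest state. With that term the saddle point carries an 18.6 kcal/mol barrier in electronic energy with zero-point energy above the separated molecules at ωB97M-V/def2-TZVP//B3LYP-D3(BJ)/def2-SVP in the gas phase. Next in line is enthalpy, with an 18.0 kcal/mol barrier in enthalpy above the separated molecules at ωB97M-V/def2-TZVP//B3LYP-D3(BJ)/def2-SVP in the gas phase. And free energy? There you meet a 31.4 kcal/mol barrier in free energy (harmonic, 1 atm) above the separated molecules at ωB97M-V/def2-TZVP//B3LYP-D3(BJ)/def2-SVP in the gas phase. Change the treatment of the low modes and you have a 32.1 kcal/mol barrier in free energy (low modes after Grimme, 1 atm) above the separated molecules at ωB97M-V/def2-TZVP//B3LYP-D3(BJ)/def2-SVP in the gas phase. Change the standard state as well and you arrive at a 30.2 kcal/mol barrier in free energy (low modes after Grimme, 1 M) above the separated molecules at ωB97M-V/def2-TZVP//B3LYP-D3(BJ)/def2-SVP in the gas phase. Its harmonic partner is a 29.5 kcal/mol barrier in free energy (harmonic, 1 M) above the separated molecules at ωB97M-V/def2-TZVP//B3LYP-D3(BJ)/def2-SVP in the gas phase.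

What about the method, on the same geometries? The barrier in electronic energy above the separated molecules in the gas phase, always with the saddle point and the minima on both sides as optimised at B3LYP-D3(BJ)/def2-SVP, comes to 12.7 kcal/mol at B3LYP-D3(BJ)/def2-SVP, 19.7 kcal/mol at B3LYP/6-31G(d), 17.5 kcal/mol at M06-2X/def2-TZVP, 16.9 kcal/mol at ωB97X-D/6-311+G(d,p) and 17.6 kcal/mol at ωB97M-V/def2-TZVP. How far does each of these move it from the geometry's own value? In electronic energy in the gas phase, the change from B3LYP-D3(BJ)/def2-SVP to B3LYP/6-31G(d)//B3LYP-D3(BJ)/def2-SVP raises the barrier, counted from the separated molecules, by 7.0 kcal/mol. Next, in electronic energy in the gas phase, the change from B3LYP-D3(BJ)/def2-SVP to M06-2X/def2-TZVP//B3LYP-D3(BJ)/def2-SVP raises the barrier, counted from the separated molecules, by 4.8 kcal/mol. Likewise, in electronic energy in the gas phase, the change from B3LYP-D3(BJ)/def2-SVP to ωB97X-D/6-311+G(d,p)//B3LYP-D3(BJ)/def2-SVP raises the barrier, counted from the separated molecules, by 4.2 kcal/mol.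

Last comes the continuum solvent. Going from the gas phase to a conductor-like polarizable continuum model of acetonitrile at B3LYP-D3(BJ)/def2-SVP, in electronic energy, lowers the barrier, counted from the separated molecules, by 3.3 kcal/mol. With the other model, going from the gas phase to the SMD (solvation model based on density) continuum model of acetonitrile at B3LYP-D3(BJ)/def2-SVP, in electronic energy, lowers the barrier, counted from the separated molecules, by 3.5 kcal/mol. For the second solvent, going from the gas phase to a conductor-like polarizable continuum model of toluene at B3LYP-D3(BJ)/def2-SVP, in electronic energy, lowers the barrier, counted from the separated molecules, by 1.8 kcal/mol. And with its other model, going from the gas phase to the SMD (solvation model based on density) continuum model of toluene at B3LYP-D3(BJ)/def2-SVP, in electronic energy, lowers the barrier, counted from the separated molecules, by 1.2 kcal/mol.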